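Notes to self, starting at the reactant end, where the two molecules are still separate species and every bond is as drawn. One partner is `CC(=O)[C:6]#[N+:5][O-:7]`: an acetyl group on C6, C6 triply bonded to N5, N5 carrying the formal positive charge and O7 the formal negative one. The other partner is `CS[CH:1]=[CH2:4]`: a vinyl unit C1-C4, with the methylthio group on C1 and C4 as the plain methylene end. The product is `CS[C@@H:1]1[C:6](C(C)=O)=[N:5][O:7][CH2:4]1`, a ring of five atoms as drawn, made up of C1, C6, N5, O7 and C4.

Bookkeeping from the drawings. C6-C1 forms, and O7-C4 forms. The C6-N5 triple bond is drawn as a double bond in the product. C1-C4 drops to a single bond. The formal charges on N5 and O7 are gone in the product. The carbon that bears sulfur ends up next to the carbon that bears the acetyl group, and the methylene end is attached to oxygen. At the transition state the reacting atoms form a ring of five atoms.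

Questions I want answered while walking along the path. How high is the barrier? Where on the path does the transition state lie? How do the two new bonds stand relative to each other at each point I look at? Does the path have an intermediate stop, or does it run through?

Conventions, once, so I do not have to repeat them: what follows is electronic energy at B3LYP-D3(BJ)/def2-SVP in the gas phase wherever nothing else is named, with each barrier counted from the complex of the two partners. Also, the bond orders are of Wiberg's kind, in the IAO basis.

Start of the stretch. The things to look at are the two gaps that must close, carbon to carbon on one side of the ring and oxygen to carbon on the other, and the energy there. In the calculation, 3% into the stretch of the path in which the bonds change, the electronic energy at B3LYP-D3(BJ)/def2-SVP in the gas phase stands at 10.9 kcal/mol above the complex of the two partners; C6-C1 is 2.57 Å long (bond order 0.06), O7-C4 is 2.57 Å long (0.05).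

Next thing to look for is the top of the profile. On its location, the transition state comes at 36% of the stretch of the path in which the bonds change. Measured another way, judged by how far the bond changes have come, the transition state is early. The climb comes out as a barrier of 18.2 kcal/mol in electronic energy above the complex of the two partners at B3LYP-D3(BJ)/def2-SVP in the gas phase. A single-point energy on the same geometry gives a barrier of 21.4 kcal/mol in electronic energy above the complex of the two partners at ωB97M-V/def2-TZVP//B3LYP-D3(BJ)/def2-SVP in the gas phase.

Then the question of the two new bonds. The computed bond orders locate a midpoint for each: C6-C1 is half changed at 48% of the stretch of the path in which the bonds change, and O7-C4 is half changed at 55% of that stretch. I leave these two values as they stand and read nothing further into them.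

On the shape of the profile, the path runs in one stage.

Now the product side of the top. What to check here is again the same pair of contacts, now inside a ring that is closing, plus where the energy stands relative to the starting complex. The computed path says that 74% into the stretch of the path in which the bonds change, the electronic energy at B3LYP-D3(BJ)/def2-SVP in the gas phase stands at 1.9 kcal/mol below the complex of the two partners; C6-C1 is 1.75 Å long (bond order 0.83), O7-C4 is 1.92 Å long (0.66).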